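`C/[CH:6]=[CH:3]/[CH:8]=[CH2:7].C[N:9]=[O:4]>>C[C@H:6]1[CH:3]=[CH:8][CH2:7][N:9](C)[O:4]1`

`[CH2:7]=[CH:8][CH:3]=[CH2:6].C[N:9]=[O:4]>>C[N:9]1[CH2:7][CH:8]=[CH:3][CH2:6][O:4]1`

One class holds both reactions shown: taken from left to right as drawn, either one is a hetero-Diels-Alder reaction of a diene with a heterodienophile.

One group is changed: the methyl member has a methyl group on C6 where the hydrogen member has a hydrogen. On the left-hand side of each reaction stand two molecules: a diene, its four carbons running C7, C8, C3, C6 with double bonds at C7-C8 and C3-C6, and the partner, in which N9 bears a methyl group and is double-bonded to O4. On the right-hand side stands one molecule, a six-membered ring of N9, C7, C8, C3, C6 and O4. It has two bonds that the left-hand side lacks: C7-N9 and C6-O4. C7-C8, C3-C6 and N9-O4 each drop to a single bond, and C8-C3 rises to a double bond. The changed group sits on C6 on both sides: on the left on the end carbon of the diene, on the right on the ring carbon bonded to O4, so directly on an atom whose bonds change.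

A reaction energy is, for both members, the difference between the separate, relaxed molecules of the two sides, left-hand side subtracted from right-hand side; a difference of 1.0 kcal/mol or less is too close to call; above that, the lower reaction energy is the more negative or less positive one; the structures of reactants and products were optimised once, at B3LYP-D3(BJ)/def2-SVP, and both levels use them; gas phase and electronic energy are common to the four reaction energies.

Taken at M06-2X/def2-TZVP, the reaction energy is -37.5 kcal/mol in the methyl member's case and -36.9 kcal/mol in the hydrogen member's, 0.6 kcal/mol from each other: no lower member is named.

The methyl member's reaction energy at ωB97M-V/def2-TZVP amounts to -36.4 kcal/mol, the hydrogen member's to -35.2 kcal/mol, so that the methyl member lies 1.2 kcal/mol lower.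

On paper, the hydrogen member's reaction forwards and the methyl member's backwards add up to an exchange, whose energy is the hydrogen member's reaction energy less the methyl member's.

The methyl member's reaction energy shifts by +1.1 kcal/mol between M06-2X/def2-TZVP and ωB97M-V/def2-TZVP; the hydrogen member's shifts by +1.7 kcal/mol; the difference was +0.6 kcal/mol and becomes +1.2 kcal/mol: a change of 0.6 kcal/mol.

For this class the count runs over 527 pairs, which draw on 530 reactions: a pair's difference changes by a median of 0.2 kcal/mol, against 0.7 kcal/mol for a reaction energy alone, both as sizes; in eight pairs out of ten the change is 0.5 kcal/mol or less; 373 pairs can be ranked at M06-2X/def2-TZVP, and at ωB97M-V/def2-TZVP the ranking is unchanged in 354, reversed in none and lost, as too close, in 19; this pair is one of the pairs counted for the class.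

Looking ahead to the next pair of this class, the difference at M06-2X/def2-TZVP serves as the estimate at ωB97M-V/def2-TZVP, to within 0.5 kcal/mol eight times out of ten; the lower member stays the lower in 354 of 373 pairs that can be ranked; single reaction energies are shifted at least twice as much, 0.7 kcal/mol against 0.2 kcal/mol in the median; the counts compare one setting with the other and give no verdict on either level.

This pair's own difference changes by 0.6 kcal/mol between the two settings, outside the rule's 0.5 kcal/mol; at M06-2X/def2-TZVP no lower member can be named, while at ωB97M-V/def2-TZVP the methyl member lies lower.

How often such an estimate holds was counted on some computed cases of the class; for further cases it may hold less often.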